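Look at the two molecules before anything else. The azide `N#CC[N:1]=[N+:2]=[N-:8]` carries a methylene group on N1, and that methylene bears a cyano group; N2 is the middle nitrogen with the formal positive charge, and N8 is the terminal nitrogen with the formal negative charge. The alkyne `[CH:3]#[C:7][Si](C)(C)C` has a trimethylsilyl group on C7 and a hydrogen on C3.

What has to happen to reach `C[Si](C)(C)[c:7]1[cH:3][n:8][n:2][n:1]1CC#N`? Two new bonds appear: N1-C7 forms and N8-C3 forms. The product is a five-membered ring, and in it the silyl-bearing carbon stands next to the nitrogen that holds the cyanomethyl group. The whole change, with labels, is `N#CC[N:1]=[N+:2]=[N-:8].C[Si](C)(C)[C:7]#[CH:3]>>C[Si](C)(C)[c:7]1[n:1](CC#N)[n:2][n:8][cH:3]1`.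

The saddle point and the minima on both sides of it were optimised at B3LYP-D3(BJ)/def2-SVP in the gas phase. All other levels are single points on those same structures. Here is the convention you need: unless something else is named, an energy here is an electronic energy at B3LYP-D3(BJ)/def2-SVP in the gas phase, and a barrier is counted from the separated molecules.

Now the questions. How does the barrier of this step differ when you take another level? And by how much in each case?

Take the shifts one at a time, beginning with the level that keeps the name of the functional and has another basis set. In electronic energy in the gas phase, the change from B3LYP-D3(BJ)/def2-SVP to B3LYP-D3(BJ)/6-31G(d)//B3LYP-D3(BJ)/def2-SVP lowers the barrier, counted from the separated molecules, by 1.4 kcal/mol.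

Next come the two levels built on a second functional, each with a basis set of its own. In electronic energy in the gas phase, the change from B3LYP-D3(BJ)/def2-SVP to M06-2X/6-31G(d)//B3LYP-D3(BJ)/def2-SVP raises the barrier, counted from the separated molecules, by 5.1 kcal/mol. For its partner, in electronic energy in the gas phase, the change from B3LYP-D3(BJ)/def2-SVP to M06-2X/6-311+G(d,p)//B3LYP-D3(BJ)/def2-SVP raises the barrier, counted from the separated molecules, by 7.4 kcal/mol.

Two levels with a triple-zeta basis set remain. In electronic energy in the gas phase, the change from B3LYP-D3(BJ)/def2-SVP to PBE0-D3(BJ)/def2-TZVP//B3LYP-D3(BJ)/def2-SVP raises the barrier, counted from the separated molecules, by 3.6 kcal/mol. Finally, in electronic energy in the gas phase, the change from B3LYP-D3(BJ)/def2-SVP to ωB97M-V/def2-TZVP//B3LYP-D3(BJ)/def2-SVP raises the barrier, counted from the separated molecules, by 7.4 kcal/mol.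

What are the barriers themselves? You start from a barrier of 10.5 kcal/mol in electronic energy above the separated molecules at B3LYP-D3(BJ)/def2-SVP in the gas phase. With the other basis set you have a barrier of 9.1 kcal/mol in electronic energy above the separated molecules at B3LYP-D3(BJ)/6-31G(d)//B3LYP-D3(BJ)/def2-SVP in the gas phase. The second functional brings a barrier of 15.6 kcal/mol in electronic energy above the separated molecules at M06-2X/6-31G(d)//B3LYP-D3(BJ)/def2-SVP in the gas phase. Its partner yields a barrier of 17.9 kcal/mol in electronic energy above the separated molecules at M06-2X/6-311+G(d,p)//B3LYP-D3(BJ)/def2-SVP in the gas phase. Then you meet a barrier of 14.1 kcal/mol in electronic energy above the separated molecules at PBE0-D3(BJ)/def2-TZVP//B3LYP-D3(BJ)/def2-SVP in the gas phase. The series of barriers closes with a barrier of 17.9 kcal/mol in electronic energy above the separated molecules at ωB97M-V/def2-TZVP//B3LYP-D3(BJ)/def2-SVP in the gas phase.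

And what of the energy of the reaction as a whole? At the level of the geometry the computation returns a -72.1 kcal/mol reaction energy in electronic energy between the separate, relaxed molecules of the two sides at B3LYP-D3(BJ)/def2-SVP in the gas phase. The single points, in the same order, start with a -72.9 kcal/mol reaction energy in electronic energy between the separate, relaxed molecules of the two sides at B3LYP-D3(BJ)/6-31G(d)//B3LYP-D3(BJ)/def2-SVP in the gas phase. After it stands a -76.2 kcal/mol reaction energy in electronic energy between the separate, relaxed molecules of the two sides at M06-2X/6-31G(d)//B3LYP-D3(BJ)/def2-SVP in the gas phase. Its partner has a -70.6 kcal/mol reaction energy in electronic energy between the separate, relaxed molecules of the two sides at M06-2X/6-311+G(d,p)//B3LYP-D3(BJ)/def2-SVP in the gas phase. Then there is a -74.0 kcal/mol reaction energy in electronic energy between the separate, relaxed molecules of the two sides at PBE0-D3(BJ)/def2-TZVP//B3LYP-D3(BJ)/def2-SVP in the gas phase. At the end stands a -69.7 kcal/mol reaction energy in electronic energy between the separate, relaxed molecules of the two sides at ωB97M-V/def2-TZVP//B3LYP-D3(BJ)/def2-SVP in the gas phase.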